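Start with the groups on the reacting atoms, and read them off the drawing: `C[Si](C)(C)C[C:6](=[CH2:2])[CH-:4][N+:5]#[C:9]C>>C[Si](C)(C)C[C:6]1=[CH:4][N:5]=[C:9](C)[CH2:2]1`. As drawn, from left to right, this step is a 1,5-electrocyclisation of a C-vinyl nitrile ylide.

What sits where in the reactant? Take the open chain of five atoms: C2, C6, C4, N5, C9. At one end stands C9, which carries a methyl group and has a triple bond to N5. N5 bears the formal plus charge, and its two neighbours are C9 and C4. C4 bears the formal minus charge and one hydrogen. C6 has no hydrogen; its substituent is a methylene linked to a trimethylsilyl group, and that silicon has three methyl groups of its own. At the other end stands C2, a terminal methylene with two hydrogens and a double bond to C6. The reactant has no ring anywhere.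

How many molecules take part? One: the reactant and the product have the same atoms, and no partner enters the drawing.

Which bonds have to change? Look at the two ends of the chain. C9-C2 forms, and it is the one new bond of the step. No bond breaks. C6-C2 drops to a single bond. C4-C6 rises to a double bond. C9-N5, a triple bond in the reactant, is a double bond in the product. No bond of the trimethylsilyl group or of the methyl group on C9 changes.

What is new in the product? It has a five-membered ring of four carbons and one nitrogen, and its drawing carries no formal charge. The methyl group on C9 and the methylene with its trimethylsilyl group on C6 are now substituents of that ring.

Both barriers count from the reactant at its lowest located minimum, at B3LYP-D3(BJ)/def2-SVP, with geometries and harmonic frequencies of that level, as an ideal gas at 298.15 K and 1 atm; in this class one molecule passes through the saddle point. The Gibbs free energy of activation is the electronic barrier plus the changes in zero-point energy and thermal enthalpy, plus the entropy term, which is minus the temperature times the change in entropy. In electronic energy 14.1 kcal/mol, in free energy 14.2 kcal/mol: this reaction's correction comes to +0.1 kcal/mol. By itself the entropy term is +1.1 kcal/mol: on one molecule's way to the saddle point, translation and nearly all rotation stay as they were. Four in five of 66 counted reactions of the class show a correction from -0.2 kcal/mol to +1.0 kcal/mol, median +0.7 kcal/mol; here it lies inside that range. For a further reaction of the class: its electronic barrier plus 0.7 kcal/mol, margin 0.9 kcal/mol: enough in at least four of five counted reactions. Here: 14.8 kcal/mol by the sum, 14.2 kcal/mol by the calculation: 0.6 kcal/mol apart, inside the margin.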